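Which bonds change when this ketene meets this ring, and what sits at each atom that reacts?

Start with the two molecules and the groups on the atoms that carry labels. The reaction as drawn is `O=[C:2]=[CH:1]C(F)(F)F.C1CO[CH:5]=[CH:8]C1>>O=[C:2]1[C@H:1](C(F)(F)F)[C@@H:5]2OCCC[C@H:8]12`. As drawn, from left to right, this step is a [2+2] cycloaddition of a ketene with an alkene to a cyclobutanone.

In the ketene, the chain runs from oxygen to C2 to C1. C2 has a double bond to the oxygen and a second double bond to C1, and it bears no hydrogen. C1 bears one hydrogen and the trifluoromethyl group.

The partner is a six-membered ring with one oxygen in it and one carbon-carbon double bond, between C5 and C8. C5 bears one hydrogen and is bonded directly to the ring oxygen. C8 bears one hydrogen and is bonded to a methylene group. Three methylene groups in a row link C8 back to the ring oxygen.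

Now match the ends of the two double bonds. Two bonds form. C1-C5 is a new bond, and it joins the carbon bearing the trifluoromethyl group to the carbon bearing the ring oxygen. C2-C8 is a new bond, and it joins the carbon bearing the ketene oxygen to the carbon beside the methylene chain. C1-C2 drops to a single bond, and C8-C5 drops to a single bond. The oxygen on C2 keeps its double bond as drawn.

What is new in the product is a four-membered ring of C2, C1, C5 and C8, fused to the six-membered ring along C5-C8, with stereocentres drawn at C1, C5 and C8.

Counted from the separated molecules; in this class two molecules meet at the saddle point; all at B3LYP-D3(BJ)/def2-SVP in the gas phase, the geometries and harmonic frequencies too. Vibrations keep half a quantum each even at absolute zero: the zero-point energy; its change on the way to the saddle point goes into the barrier. This reaction's barrier: 8.1 kcal/mol in electronic energy, 10.4 kcal/mol with zero-point energy; the correction is +2.3 kcal/mol. 86 reactions counted for the class: a median correction of +1.4 kcal/mol, four in five between +0.9 kcal/mol and +1.9 kcal/mol. For a further reaction of the class: its electronic barrier plus 1.4 kcal/mol, margin 0.5 kcal/mol: enough in at least four of five counted reactions. This reaction's own sum, 9.5 kcal/mol, misses the computed 10.4 kcal/mol by 0.9 kcal/mol: outside the margin.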